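The question is which bonds change in the step `CC(C)O[C:9]([N-:3][N+:7]#[C:6]C)=[O:5]>>CC(C)O[c:9]1[n:3][n:7][c:6](C)[o:5]1`, and how this step stands in its class. In the reactant `C[C:6]#[N+:7][N-:3][C:9](=[O:5])OC(C)C`, C6 carries a methyl group and a triple bond to N7. N7 bears a formal positive charge and is bonded to N3, which bears a formal negative charge. N3 is bonded to the carbonyl carbon C9, and C9 carries the carbonyl oxygen O5 and an isopropoxy group. The step drawn here, read from left to right, is a ring closure of an N-acyl nitrile imine to a 1,3,4-oxadiazole. The ring closes through the carbonyl oxygen of the alkoxycarbonyl group on nitrogen, not through that group's alkoxy oxygen. The product `C[c:6]1[n:7][n:3][c:9](OC(C)C)[o:5]1` is a neutral molecule with no formal charges and a five-membered ring. Its ring runs from O5 through C9, N3 and N7 to C6. The two sides contain the same atoms, each molecule being an isomer of the other. On the product side there is one new bond: C6-O5 forms. No bond is gone as drawn. O5, a terminal oxygen in the reactant, is a ring atom bonded to two carbons in the product. In a Kekulé drawing of the product, N3-C9 rises to a double bond, C9-O5 drops to a single bond, and C6-N7 drops from a triple to a double bond. All energies are electronic energies in the gas phase; only the level of the energy changes: the geometries are those of B3LYP-D3(BJ)/def2-SVP; reaction energies are differences between the reactant and the product, each at its lowest located minimum. From B3LYP/def2-SVP to B3LYP-D3(BJ)/def2-SVP this step's reaction energy goes from -21.6 kcal/mol to -22.4 kcal/mol: a shift of -0.8 kcal/mol. Over 134 counted steps of this class, the median shift is -0.9 kcal/mol and eight of ten fall between -1.0 kcal/mol and -0.5 kcal/mol; among those counted, this step lies inside that span. As to a further step of the class, its reaction energy at B3LYP/def2-SVP less 0.9 kcal/mol stands for the one at B3LYP-D3(BJ)/def2-SVP, usually to within 0.4 kcal/mol, as far as that span reaches from the median; the margin is on the shift between the two levels alone, not on how accurate either level is. On this step: -21.6 kcal/mol less 0.9 kcal/mol gives -22.5 kcal/mol; the value computed at B3LYP-D3(BJ)/def2-SVP is -22.4 kcal/mol, 0.1 kcal/mol away, inside the margin.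

How often such an estimate holds was counted on some computed cases of the class; for further cases it may hold less often.

B3LYP-D3(BJ)/def2-SVP puts this step's reaction energy too high: on the same geometries ωB97M-V/def2-TZVP gives -30.8 kcal/mol.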